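`CCC[C@:9]1(CC)[CH2:3][C:7](=O)[O:8]1>>CCC[C:9](CC)=[O:8].O=[C:7]=[CH2:3]`

`CC[C@@:9]1(c2ccccc2OC)[CH2:3][C:7](=O)[O:8]1>>CC[C:9](c1ccccc1OC)=[O:8].O=[C:7]=[CH2:3]`

The two reactions drawn here belong to one class: read from left to right, each is a [2+2] cycloreversion of a beta-lactone to a ketene and a carbonyl compound.

Both the propyl member and the 2-methoxyphenyl member keep one core and one ethyl group. Each reactant contains a four-membered ring of three carbon atoms and one oxygen atom. Around this ring, C9 is bonded to the methylene carbon C3, C3 to the carbonyl carbon C7, C7 to the ring oxygen O8, and O8 to C9. C7 also carries the exocyclic carbonyl oxygen, and C9 carries the ethyl group. In both reactions, C3-C9 breaks and O8-C7 breaks. No bond forms between atoms that were unbonded in the reactant. C3-C7 rises to a double bond, and C9-O8 rises to a double bond. The one group that is changed is the other substituent on C9, directly on an atom that loses a bond. In the propyl member, a three-carbon chain is joined to C9 through its methylene end. In the 2-methoxyphenyl member, a benzene ring is joined to C9, and the methoxy group stands on the ring carbon adjacent to the one bonded to C9. Each reaction gives two products. Ketene, made up of C3, C7 and the exocyclic oxygen, is common to both. The other product is a carbonyl compound in which O8 is doubly bonded to C9, and C9 retains the ethyl group and the changed group.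

The numbers compared are barriers at B3LYP-D3(BJ)/def2-SVP in the gas phase; the zero of both barriers is the reactant at its lowest located minimum; no structure is optimised anew for the other kind of energy: geometries and harmonic frequencies are those of B3LYP-D3(BJ)/def2-SVP; which barrier is the lower is said only for gaps over 1.0 kcal/mol; for the free energies every molecule counts as an ideal gas at 1 atm and 298.15 K. In electronic energy the calculation gives 51.0 kcal/mol for the propyl member and 48.5 kcal/mol for the 2-methoxyphenyl member: the two lie 2.5 kcal/mol apart, and the 2-methoxyphenyl member has the lower barrier. In free energy the barrier is 47.6 kcal/mol for the propyl member and 46.0 kcal/mol for the 2-methoxyphenyl member: the two lie 1.6 kcal/mol apart, and the 2-methoxyphenyl member has the lower barrier. With the change of the kind of energy the propyl member's barrier moves by -3.4 kcal/mol and the 2-methoxyphenyl member's by -2.5 kcal/mol: the gap (the 2-methoxyphenyl member's barrier less the propyl member's) goes from -2.5 kcal/mol to -1.6 kcal/mol and so moves by 0.9 kcal/mol. Over 170 counted pairs, made of 138 reactions of this class, the median size of a barrier's move is 3.4 kcal/mol, that of a gap's move 0.5 kcal/mol; 0.8 kcal/mol or less holds for eight of ten gaps; the order that is called in electronic energy, in 129 pairs, stands in free energy in 115, is turned round in none and is too close to call in 14; this pair is among those counted. When a further pair of the class is taken up, the gap in electronic energy stands for the gap in free energy, give or take 0.8 kcal/mol in eight cases of ten; a single barrier is another matter: its median move, 3.4 kcal/mol, is at least twice the gap's, 0.5 kcal/mol; how true the harmonic treatment is lies outside these numbers. This pair's own move of the gap, 0.9 kcal/mol, lies beyond the 0.8 kcal/mol of eight in ten; the pair's order holds: the 2-methoxyphenyl member has the lower barrier in electronic energy and in free energy.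

How often such an estimate holds was counted on some computed cases of the class; for further cases it may hold less often.

On the same geometries the more reliable ωB97M-V/def2-TZVP gives electronic barriers of 55.7 kcal/mol for the propyl member and 56.2 kcal/mol for the 2-methoxyphenyl member. By those values the two barriers are too close to rank. In free energy, by the same corrections as above, they become 52.3 kcal/mol for the propyl member and 53.7 kcal/mol for the 2-methoxyphenyl member, so there the propyl member has the lower barrier, the reverse of the order found above.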